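In `CC[C@@:4]1(c2ccc(C(C)=O)cc2)[CH2:5][C:6](=O)[O:8]1>>CC[C:4](c1ccc(C(C)=O)cc1)=[CH2:5].O=[C:6]=[O:8]`, two bonds break: C5-C6 and C4-O8. C5-C4 rises to a double bond. O8-C6 rises to a double bond. The reactant holds a four-membered ring. Its ring atoms are C4, C5, C6 and O8. C4 bears an ethyl group and a benzene ring carrying an acetyl group, and C5 is a methylene. C6 keeps its carbonyl oxygen and ends up with O8 in carbon dioxide. C4 and C5 remain in the alkene `C=C(CC)c1ccc(C(C)=O)cc1`.

The step drawn here, read from left to right, is a loss of carbon dioxide from a beta-lactone ([2+2] cycloreversion to an alkene).

I have my two ends, so now I list what is open. How high is the saddle point between them? What happens to that height when I change the kind of energy? What happens when I change the level and keep the geometries? Where does the step end in energy?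

I need a convention before any number, and I fix it now: what follows is electronic energy at ωB97M-V/def2-TZVP on geometries from B3LYP-D3(BJ)/def2-SVP in the gas phase wherever nothing else is named, with each barrier counted from the reactant at its lowest located minimum. The calculation gives a barrier in electronic energy above the reactant at its lowest located minimum at ωB97M-V/def2-TZVP//B3LYP-D3(BJ)/def2-SVP in the gas phase that comes to 39.6 kcal/mol. That is my starting figure.

I take the kinds of energy one at a time. Zero-point energy comes in next, and I write down a barrier in electronic energy with zero-point energy above the reactant at its lowest located minimum at ωB97M-V/def2-TZVP//B3LYP-D3(BJ)/def2-SVP in the gas phase that comes to 37.7 kcal/mol. Enthalpy is the next kind, where I have a barrier in enthalpy above the reactant at its lowest located minimum at ωB97M-V/def2-TZVP//B3LYP-D3(BJ)/def2-SVP in the gas phase that comes to 38.0 kcal/mol. The free energy of activation is the free energy of the saddle point minus that of the reactant, the quantity that enters a rate expression for the step. For that quantity I write down a barrier in free energy (harmonic, 1 atm) above the reactant at its lowest located minimum at ωB97M-V/def2-TZVP//B3LYP-D3(BJ)/def2-SVP in the gas phase that comes to 37.1 kcal/mol. The low modes are the next choice, and their treatment gives a barrier in free energy (low modes after Grimme, 1 atm) above the reactant at its lowest located minimum at ωB97M-V/def2-TZVP//B3LYP-D3(BJ)/def2-SVP in the gas phase that comes to 37.3 kcal/mol. Now the standard state. The harmonic route gives a barrier in free energy (harmonic, 1 M) above the reactant at its lowest located minimum at ωB97M-V/def2-TZVP//B3LYP-D3(BJ)/def2-SVP in the gas phase that comes to 37.1 kcal/mol. The low-mode route gives a barrier in free energy (low modes after Grimme, 1 M) above the reactant at its lowest located minimum at ωB97M-V/def2-TZVP//B3LYP-D3(BJ)/def2-SVP in the gas phase that comes to 37.3 kcal/mol.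

I step back to the level of the geometries and note two shifts there. Going from electronic energy to electronic energy with zero-point energy at B3LYP-D3(BJ)/def2-SVP in the gas phase lowers the barrier, counted from the reactant at its lowest located minimum, by 2.0 kcal/mol. Then, going from electronic energy to free energy (harmonic, 1 atm) at B3LYP-D3(BJ)/def2-SVP in the gas phase lowers the barrier, counted from the reactant at its lowest located minimum, by 2.6 kcal/mol.

Now I hold the geometries still and change only the level. With the saddle point and the minima on both sides kept as optimised at B3LYP-D3(BJ)/def2-SVP, the barrier in electronic energy above the reactant at its lowest located minimum in the gas phase comes to 32.9 kcal/mol at B3LYP-D3(BJ)/def2-SVP, 42.7 kcal/mol at M06-2X/6-31G(d), 39.6 kcal/mol at M06-2X/def2-TZVP, 38.0 kcal/mol at ωB97X-D/def2-TZVP and 39.6 kcal/mol at ωB97M-V/def2-TZVP. I take the shifts in turn. Set against B3LYP-D3(BJ)/def2-SVP, M06-2X/6-31G(d)//B3LYP-D3(BJ)/def2-SVP raises the barrier, counted from the reactant at its lowest located minimum, by 9.8 kcal/mol, both in electronic energy in the gas phase. Then, set against B3LYP-D3(BJ)/def2-SVP, M06-2X/def2-TZVP//B3LYP-D3(BJ)/def2-SVP raises the barrier, counted from the reactant at its lowest located minimum, by 6.7 kcal/mol, both in electronic energy in the gas phase. And set against B3LYP-D3(BJ)/def2-SVP, ωB97X-D/def2-TZVP//B3LYP-D3(BJ)/def2-SVP raises the barrier, counted from the reactant at its lowest located minimum, by 5.2 kcal/mol, both in electronic energy in the gas phase.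

That leaves the far end of the step. The step shows a -17.1 kcal/mol reaction energy in electronic energy between the minima at the two ends of the path at B3LYP-D3(BJ)/def2-SVP in the gas phase. The step has a -13.7 kcal/mol reaction energy in electronic energy between the minima at the two ends of the path at ωB97M-V/def2-TZVP//B3LYP-D3(BJ)/def2-SVP in the gas phase.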